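`CC(C)(C)[C@H:5]([CH:1]=[CH2:9])[O:7][C:8](C)=[CH2:3]>>CC(C)(C)/[CH:5]=[CH:1]/[CH2:9][CH2:3][C:8](C)=[O:7]`

`C[C:8]([O:7][C@H:5](c1ccco1)[CH:1]=[CH2:9])=[CH2:3]>>C[C:8](=[O:7])[CH2:3][CH2:9]/[CH:1]=[CH:5]/c1ccco1`

Each of the two reactions drawn here, read from left to right, is a Claisen-type [3,3]-sigmatropic rearrangement of an allyl vinyl or allyl aryl ether, sulfide or amine.

One group separates the two structures: the substituent on C5, which is a tert-butyl group in the tert-butyl member and a 2-furyl group in the 2-furyl member. Everything else in the two reactants is alike. Each is an ether whose oxygen, O7, links C5 to C8. C5 also carries a vinyl unit, with C1 bonded to C5 and C9 as its methylene end. C8 carries a methyl group and a second methylene end, C3. The six reacting atoms therefore run in a chain from C3 through C8, O7, C5 and C1 to C9. In both members C3-C9 forms and O7-C5 breaks. C8-O7 rises to a double bond, and C5-C1 rises to a double bond. C3-C8 drops to a single bond, and C1-C9 drops to a single bond. The changed group thus sits directly on an atom that loses a bond. Each product is a methyl ketone with its carbonyl at C8 and O7. Two methylene units, C3 and C9, connect that carbonyl to a trans double bond between C1 and C5, and the changed group stays on C5.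

No structure is optimised anew for either level: the geometries are those of B3LYP-D3(BJ)/def2-SVP; every barrier below is an electronic energy in the gas phase; gaps of 1.0 kcal/mol or less are left uncalled; for either member a barrier is the height above the reactant at its lowest located minimum.

At B3LYP-D3(BJ)/def2-SVP the barrier is 24.8 kcal/mol for the tert-butyl member and 21.2 kcal/mol for the 2-furyl member: the 2-furyl member has the lower barrier, by 3.6 kcal/mol.

At ωB97M-V/def2-TZVP, the tert-butyl member has a barrier of 30.5 kcal/mol and the 2-furyl member one of 28.6 kcal/mol; the gap is 1.9 kcal/mol, and the lower barrier is the 2-furyl member's.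

From B3LYP-D3(BJ)/def2-SVP to ωB97M-V/def2-TZVP the tert-butyl member's barrier moves by +5.7 kcal/mol and the 2-furyl member's by +7.4 kcal/mol; the gap between the two, counted as the 2-furyl member's barrier less the tert-butyl member's, changes from -3.6 kcal/mol to -1.9 kcal/mol, by 1.7 kcal/mol.

Taking the counted pairs of the class together, 1,459 pairs of 1,490 reactions, a barrier's move has a median size of 6.2 kcal/mol, a gap's move one of 0.5 kcal/mol, and eight of ten gaps move by no more than 1.1 kcal/mol; the order that is called at B3LYP-D3(BJ)/def2-SVP, in 841 pairs, stands at ωB97M-V/def2-TZVP in 701, is turned round in 2 and is too close to call in 138; this pair is one of those counted.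

For a further pair of this class, the gap at ωB97M-V/def2-TZVP is estimated as the gap at B3LYP-D3(BJ)/def2-SVP, plus or minus 1.1 kcal/mol in eight cases of ten; a single barrier is another matter: its median move, 6.2 kcal/mol, is at least twice the gap's, 0.5 kcal/mol; none of these numbers says how accurate either level is.

With 1.7 kcal/mol, the move of this pair's gap lies beyond the allowance of 1.1 kcal/mol; the 2-furyl member has the lower barrier at B3LYP-D3(BJ)/def2-SVP and at ωB97M-V/def2-TZVP alike: the order holds.

How often such an estimate holds was counted on some computed cases of the class; for further cases it may hold less often.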